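How high is the barrier of this step, when one saddle point can be quoted as several different numbers?

Good question, and the place to begin is the drawing: `CO/[C:7]([CH:9]=[O:3])=[C:5](\C)[CH3:2]>>CO/[C:7](=[CH:9]/[OH:3])[C:5](C)=[CH2:2]`. C7 carries a methoxy group and the aldehyde carbon C9, whose oxygen is O3. C7 is doubly bonded to C5, and C5 bears two methyl groups, one of which is C2 with its hydrogen H2. The structures show H2 moving from one end of this chain to the other: the H2-C2 bond breaks and the H2-O3 bond forms. Along the chain, C2-C5 rises to a double bond, C7-C9 rises to a double bond, C5-C7 drops to a single bond and C9-O3 drops to a single bond.

The step drawn here, read from left to right, is a [1,5] sigmatropic shift of hydrogen from a methyl group, cis to the carbonyl group, to the oxygen of an enone or enal, giving a dienol.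

Before any number, consider what the structures alone suggested to a forecaster. The forecaster expected a tight cyclic transition state. It reasoned that the carbon-hydrogen bond would have to stretch before the new oxygen-hydrogen bond gained much strength. The forecaster thought the methoxy group on C7 would help the flow of electrons toward O3. It reasoned that the same group would also steady the conjugated reactant and work against the step. For the far end of the step, the forecaster reasoned that turning a carbonyl into an enol would cost energy, even with a conjugated diene in the product. It expected the product to lie above the reactant.

Now we need a convention for the energies. What follows is electronic energy at ωB97M-V/def2-TZVP on geometries from B3LYP-D3(BJ)/def2-SVP in the gas phase, with each barrier counted from the reactant at its lowest located minimum, wherever nothing else is named. On that convention the calculation gives a 32.7 kcal/mol barrier in electronic energy above the reactant at its lowest located minimum at ωB97M-V/def2-TZVP//B3LYP-D3(BJ)/def2-SVP in the gas phase. The blind forecast of 38.0 kcal/mol for the barrier in electronic energy above the reactant at its lowest located minimum at ωB97M-V/def2-TZVP//B3LYP-D3(BJ)/def2-SVP in the gas phase proved 5.3 kcal/mol too high.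

Let us walk through the kinds of energy, starting from this bare electronic value. Zero-point energy comes in next, with a 30.3 kcal/mol barrier in electronic energy with zero-point energy above the reactant at its lowest located minimum at ωB97M-V/def2-TZVP//B3LYP-D3(BJ)/def2-SVP in the gas phase. The enthalpy of activation is the difference in enthalpy between the saddle point and the reactant, the heat taken up at constant pressure in reaching the saddle point. Enthalpy yields a 29.5 kcal/mol barrier in enthalpy above the reactant at its lowest located minimum at ωB97M-V/def2-TZVP//B3LYP-D3(BJ)/def2-SVP in the gas phase. Free energy, in its harmonic form, brings a 31.4 kcal/mol barrier in free energy (harmonic, 1 atm) above the reactant at its lowest located minimum at ωB97M-V/def2-TZVP//B3LYP-D3(BJ)/def2-SVP in the gas phase. Treating the low modes after Grimme gives a 31.3 kcal/mol barrier in free energy (low modes after Grimme, 1 atm) above the reactant at its lowest located minimum at ωB97M-V/def2-TZVP//B3LYP-D3(BJ)/def2-SVP in the gas phase. Changing the standard state gives a 31.4 kcal/mol barrier in free energy (harmonic, 1 M) above the reactant at its lowest located minimum at ωB97M-V/def2-TZVP//B3LYP-D3(BJ)/def2-SVP in the gas phase. With the low modes again treated after Grimme, the figure is a 31.3 kcal/mol barrier in free energy (low modes after Grimme, 1 M) above the reactant at its lowest located minimum at ωB97M-V/def2-TZVP//B3LYP-D3(BJ)/def2-SVP in the gas phase.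

There remains the starting point of the count. The minimum at the reactant end of the path is a zero of its own, and from it the calculation reports a 32.7 kcal/mol barrier in electronic energy above the minimum at the reactant end of the path at ωB97M-V/def2-TZVP//B3LYP-D3(BJ)/def2-SVP in the gas phase.

That leaves where the step leads. The step has a reaction energy that comes to 10.7 kcal/mol in electronic energy between the reactant and the product, each at its lowest located minimum at ωB97M-V/def2-TZVP//B3LYP-D3(BJ)/def2-SVP in the gas phase. The path has a reaction energy that comes to 10.7 kcal/mol in electronic energy between the minima at the two ends of the path at ωB97M-V/def2-TZVP//B3LYP-D3(BJ)/def2-SVP in the gas phase. The path also has a reaction energy that comes to 12.2 kcal/mol in electronic energy between the minima at the two ends of the path at B3LYP-D3(BJ)/def2-SVP in the gas phase. The blind forecast of 9.0 kcal/mol for the reaction energy in electronic energy between the reactant and the product, each at its lowest located minimum at ωB97M-V/def2-TZVP//B3LYP-D3(BJ)/def2-SVP in the gas phase proved 1.7 kcal/mol too low, which counts as a hit.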